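Notes to self: a tetrazole losing dinitrogen. Start with the drawing, `Brc1ccc(-[c:7]2[n:8][n:5][n:2](-c3ccccc3)[n:4]2)cc1`. A para-bromophenyl group sits on C7 and a phenyl group sits on N2. The ring has five members, one carbon and four nitrogens. C7 is the only carbon in it, bonded to N8 and N4. N4 lies between C7 and N2, so C7, N4 and N2 make a chain inside the ring with an aryl group on each end. N5 and N8 are the other two ring atoms, bonded to each other, and neither carries a substituent.

Now the step as drawn: `Brc1ccc(-[c:7]2[n:8][n:5][n:2](-c3ccccc3)[n:4]2)cc1>>Brc1ccc([C:7]#[N+:4][N-:2]c2ccccc2)cc1.[N:8]#[N:5]`. Reading the two sides against each other, the ring is gone on the right. C7-N8 breaks and N2-N5 breaks, so two bonds break in this one step. Each broken bond joins one atom of the pair to the rest of the ring: N8 to C7, N5 to N2. Five ring bonds minus two leaves three links, and every bond in the products joins atoms that were already neighbours in the ring. The pair leaves as `N#N`, molecular nitrogen, drawn with a triple bond. The chain stays behind as `Brc1ccc([C:7]#[N+:4][N-:2]c2ccccc2)cc1`, a nitrile imine, with C7 drawn triply bonded to N4. N4 bears a formal positive charge and N2 a formal negative charge. C7 and N2 each have three neighbours on the left and two on the right. So one uncharged molecule gives two, and one of the two has separated formal charges. How high is the barrier to this ring opening?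

Each number in a solvent rests on single points at the gas-phase geometries, in electronic energy at B3LYP-D3(BJ)/def2-SVP, and is set against the gas phase; the barrier is counted from the minimum at the reactant end of the path; up to 0.5 kcal/mol counts as about the same.

The calculation gives this step a barrier of 39.0 kcal/mol in the gas phase.

N2 keeps its phenyl group and C7 its para-bromophenyl group across this step.

With the conductor-like model, acetonitrile raises the barrier by 1.4 kcal/mol; toluene raises it by 0.8 kcal/mol.

With SMD, acetonitrile raises the barrier by 2.3 kcal/mol; toluene raises it by 1.8 kcal/mol.

The two continuum models part most for toluene: SMD gives a barrier 1.0 kcal/mol higher than the conductor-like model.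

The charges are IAO charges.

As drawn, the labelled atoms are C7 and the ring nitrogens N2, N4, N5 and N8; at them C7-N8 and N2-N5 break, and C7-N4 and N5-N8 are drawn as triple bonds in the products.

Signs aside, the labelled atoms bear 0.53 e less charge at the transition state than at the reactant end of the path.

Of every 100 steps computed alike whose labelled atoms bear over 0.10 e less charge, signs aside, at the transition state, acetonitrile in the conductor-like model lowers the barrier in 31, leaves it about the same in 35 and raises it in 34: this step is one of the 34 with the higher barrier; in SMD acetonitrile raises this step's barrier.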